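Start with the groups at the reacting atoms, as drawn: `C=N[C:8](/C=[C:9](/C)[CH2:2][OH:3])=[O:4]>>[O:3]=[CH2:2].C=N[C:8]1([OH:4])C=[C:9]1C`. This step is classed by the bonds that change in it: a carbon-carbon bond forms, a hydrogen-oxygen bond forms, a carbon-carbon bond breaks, a hydrogen-oxygen bond breaks, a carbon-oxygen single bond becomes a double bond and a carbon-oxygen double bond becomes a single bond; the other members are steps that start from one molecule, taken from two public data sets and computed anew, that share this pattern. Of a structure only the changing bonds, and which of them have an atom in common, decide on membership; 10 non-hydrogen atoms is the largest member's size.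

The starting material is one open-chain molecule, `C=N[C:8](=[O:4])/C=[C:9](/C)[CH2:2][OH:3]`. C8 is a carbonyl carbon: it holds O4 by a double bond, and its nitrogen carries a methylene end through a carbon-nitrogen double bond. The other neighbour of C8 is an alkene carbon with one hydrogen, and the double bond of that carbon runs to C9. C9 carries a methyl group and a hydroxymethyl arm, made up of C2 with its two hydrogens and O3, and O3 holds H3. C8 and C9 stand one carbon apart. In the step, C2-C9 breaks and C2-O3 rises to a double bond, and these two atoms leave as formaldehyde, `[CH2:2]=[O:3]`. O3-H3 breaks and O4-H3 forms, which hands H3 from the oxygen of the arm to the carbonyl oxygen, and C8-O4 drops to a single bond. New in the other product, `C=N[C:8]1([OH:4])C=[C:9]1C`, is the C8-C9 bond, which closes a three-membered carbon ring. C8 now bears a hydroxyl group beside the nitrogen, and C9 bears the methyl group and the ring double bond.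

The geometries come from B3LYP-D3(BJ)/def2-SVP; the barriers, electronic energies in the gas phase, count from the minimum at the reactant end of the path. From M06-2X/def2-TZVP to ωB97M-V/def2-TZVP this step's barrier goes from 84.3 kcal/mol to 85.6 kcal/mol: by +1.3 kcal/mol. Eight of ten of the 178 steps of its class computed alike show a move between -0.5 kcal/mol and +2.2 kcal/mol, with a median of +0.4 kcal/mol: this step lies inside that span. A small median move, +0.4 kcal/mol: the allowance is what to mind; for a next step computed alike expect the barrier at ωB97M-V/def2-TZVP within 1.8 kcal/mol of its barrier at M06-2X/def2-TZVP plus the class's median: eight of ten or more of the counted steps lay inside. Taken as it is, this step's barrier at M06-2X/def2-TZVP misses the one at ωB97M-V/def2-TZVP by 1.3 kcal/mol; adding the median gives 84.7 kcal/mol and leaves 0.9 kcal/mol: within the allowance. This step belongs to the 178 steps counted.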